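One bond has to break in the step `Fc1ccc([C@H:4]2[CH2:5][C:2](C(F)(F)F)=[N:7]2)cc1>>Fc1ccc(/[CH:4]=[N:7]\[C:2](C(F)(F)F)=[CH2:5])cc1`: C5-C4, the ring bond between the methylene carbon and the benzylic carbon. As drawn, C2-N7 drops to a single bond, C5-C2 rises to a double bond, and N7-C4 rises to a double bond. As drawn, from left to right, this step is a four-electron ring opening of a 1-azetine.

The reactant is a four-membered ring with one nitrogen atom. C4 bears a hydrogen and the para-fluorophenyl group and is a stereocentre. C5 is a methylene carbon. C2 bears the trifluoromethyl group and is joined to N7 by the double bond of the ring. In the product the same atoms make up an open chain, with C5 as the methylene end of an alkene and N7 linking C2 to C4.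

The drawing leaves several questions open. How far has C5-C4 stretched at the transition state? Has the reorganisation around the ring begun by then, or does it wait until the ring bond has gone? Does electron density pass between C5 and C4 on the way? Where between reactant and product does the saddle point lie?

The optimised structures have C5-C4 measuring 1.57 Å at the reactant end of the path and C5-C4 measuring 2.16 Å at the transition state. The charges are IAO charges and the bond orders are of Wiberg's kind, in the IAO basis, at B3LYP-D3(BJ)/def2-SVP. On that scale the breaking bond appears as C5-C4 with a bond order of 0.52 at the transition state. C5-C4 stands at 47% of its change in bond order. The rest of the ring at that point has C5-C2 with a bond order of 1.30, N7-C4 with a bond order of 1.28 and C2-N7 with a bond order of 1.58. The transition state is central, and along the path the bonds change in one stage.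

Turning to the carbon ends of the breaking bond, the calculation assigns -0.29 e on C5 at the reactant end of the path and -0.34 e on C5 at the transition state. The other end carries 0.02 e on C4 at the reactant end of the path and 0.07 e on C4 at the transition state.

What remains is the height of the climb and the place where the step ends. What follows is electronic energy at ωB97M-V/def2-TZVP on geometries from B3LYP-D3(BJ)/def2-SVP in the gas phase wherever nothing else is named, with each barrier counted from the reactant at its lowest located minimum. The step has a 39.2 kcal/mol barrier in electronic energy above the reactant at its lowest located minimum at ωB97M-V/def2-TZVP//B3LYP-D3(BJ)/def2-SVP in the gas phase. Between its two ends the calculation places a reaction energy in electronic energy between the separate, relaxed molecules of the two sides at ωB97M-V/def2-TZVP//B3LYP-D3(BJ)/def2-SVP in the gas phase that comes to -3.9 kcal/mol.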